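Pair to remember: `C[C@@H:9]1[CH:2]=[C:4](C(F)(F)F)[CH2:8][O:5][C:7]1=O>>C/[CH:9]=[CH:2]/[C:4](C(F)(F)F)=[CH2:8].O=[C:7]=[O:5]` and `COc1ccc([C:4]2=[CH:2][C@@H:9](C)[C:7](=O)[O:5][CH2:8]2)cc1>>COc1ccc([C:4](/[CH:2]=[CH:9]/C)=[CH2:8])cc1.O=[C:7]=[O:5]`.

The two reactions shown share their class: either one, taken from left to right as drawn, is a retro-hetero-Diels-Alder loss of carbon dioxide from a 3,6-dihydro-2-pyranone to a diene.

What stays the same in both: the left-hand side is one six-membered ring, running C9, C2, C4, C8, O5, C7 and back to C9. O5 is the ring oxygen, C7 is the carbonyl carbon with its oxygen outside the ring, C9 is the stereocentre bearing a methyl group, and C2-C4 is the ring double bond. Both right-hand sides have two molecules in place of that ring: carbon dioxide, built from C7, O5 and the carbonyl oxygen, and an open-chain diene with C9, C2, C4 and C8 in a row.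

Bond changes, the same for both members. C9-C7 breaks and C8-O5 breaks. C9-C2 rises to a double bond, drawn trans. C4-C8 rises to a double bond, and O5-C7 rises to a double bond. C2-C4 drops to a single bond. C9 is no longer a stereocentre on the right-hand side.

The one changed group is the one on C4: a trifluoromethyl group in the trifluoromethyl member, a 4-methoxyphenyl group in the 4-methoxyphenyl member. On the left-hand side it is bonded directly to C4, an atom of two bonds that change, and it is next to C8, which holds the broken C8-O5 bond. On the right-hand side it is still on C4, the diene carbon between C2 and C8, and carbon dioxide carries no part of it.

Reaction energies are ranked with their signs, the more negative being the lower, and not ranked at 1.0 kcal/mol or less apart; structures are not part of the comparison: reactants and products are the gas-phase ones in both media; one definition serves both members: right-hand side less left-hand side, taken between the separate, relaxed molecules of the two sides; neither the kind of energy nor the level changes: each number is an electronic reaction energy at B3LYP-D3(BJ)/def2-SVP.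

The reaction energies in the gas phase are 0.5 kcal/mol (the trifluoromethyl member) and 2.0 kcal/mol (the 4-methoxyphenyl member): a difference of 1.5 kcal/mol, and the trifluoromethyl member lies lower.

In a conductor-like polarizable continuum model of acetonitrile, 3.7 kcal/mol is computed as the reaction energy of the trifluoromethyl member, 5.6 kcal/mol as that of the 4-methoxyphenyl member; the difference comes to 1.9 kcal/mol, and the lower value belongs to the trifluoromethyl member.

The difference, the 4-methoxyphenyl member's reaction energy less the trifluoromethyl member's, is what a formal exchange would cost or give: the 4-methoxyphenyl member's reaction forwards together with the trifluoromethyl member's backwards.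

The step from the gas phase to the conductor-like model of acetonitrile changes the reaction energy of the trifluoromethyl member by +3.2 kcal/mol and that of the 4-methoxyphenyl member by +3.6 kcal/mol; the difference between the two changes by 0.4 kcal/mol, from +1.5 kcal/mol to +1.9 kcal/mol.

In this class, where 300 pairs of 247 reactions are counted, one reaction energy shifts by 3.2 kcal/mol and a pair's difference by 0.5 kcal/mol (median sizes); in eight pairs out of ten the difference changes by 1.0 kcal/mol at most; of 215 pairs with a lower member in the gas phase, that member is still the lower in the conductor-like model of acetonitrile in 198, the other one in 1, and the call is too close in 16; that count includes this pair.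

For one more pair from the class, take the difference as it stands in the gas phase and use that value in the conductor-like model of acetonitrile: eight pairs out of ten stay within 1.0 kcal/mol; in 198 of the 215 ranked pairs the lower member stays the same; single reaction energies are shifted at least twice as much, 3.2 kcal/mol against 0.5 kcal/mol in the median; agreement between the two settings is counted; the accuracy of the continuum model is a separate matter.

This pair's own difference changes by 0.4 kcal/mol between the two settings, within the rule's 1.0 kcal/mol; and the trifluoromethyl member keeps the lower reaction energy from the gas phase to the conductor-like model of acetonitrile.

How often such an estimate holds was counted on some computed cases of the class; for further cases it may hold less often.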